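The bonds that have to be made and broken can be read from the labelled reaction `CC(=O)[N-:9][N+:2](C)=[CH2:5].CO[CH:6]=[CH2:7]>>CO[C@@H:6]1[CH2:5][N:2](C)[N:9](C(C)=O)[CH2:7]1`. The step drawn here, read from left to right, is a 1,3-dipolar cycloaddition of an azomethine imine to an alkene. The dipole is a chain of three atoms, C5, N2 and N9. C5 is a methylene carbon joined to N2 by a double bond. N2 carries a methyl group and a formal positive charge, and N9 carries an acetyl group and a formal negative charge. The alkene is methyl vinyl ether: C6 bears the methoxy group and one hydrogen, C7 is the terminal methylene carbon, and a double bond joins the two. Two bonds form: C5-C6 joins the methylene end of the dipole to the methoxy-bearing alkene carbon, and N9-C7 joins the acetylated nitrogen to the terminal alkene carbon. C5-N2 drops to a single bond, and C6-C7 drops to a single bond. The transition state of this step has the exo shape. The product is a neutral five-membered ring with formal charges gone from N2 and N9, and C6 is now a stereocentre, drawn with one configuration. Measured from the separated molecules, the two barriers share one level, B3LYP-D3(BJ)/def2-SVP in the gas phase, which also gave geometries and harmonic frequencies; in this class two molecules meet at the saddle point. The energy that vibrations keep at absolute zero, the zero-point energy, differs between starting point and saddle point: that difference is added to the electronic barrier. A correction of +1.2 kcal/mol leads from this step's barrier of 12.6 kcal/mol in electronic energy to 13.8 kcal/mol with zero-point energy. Counted over 101 of the class's steps, the correction has a median of +1.5 kcal/mol; the middle four fifths reach from +1.2 kcal/mol to +1.7 kcal/mol; the step told here lies at the lower end of that range. An estimate for a further step of the class: its electronic barrier and 1.5 kcal/mol on top, give or take 0.3 kcal/mol; at least four counted steps in five bear that out. Here: 12.6 kcal/mol plus 1.5 kcal/mol makes 14.1 kcal/mol, against 13.8 kcal/mol computed: 0.3 kcal/mol apart, inside the margin.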